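Two bonds have to be made in `CC(=O)[C:7]#[N+:1][O-:2].FC(F)(F)[C:3]#[CH:6]>>CC(=O)[c:7]1[n:1][o:2][cH:6][c:3]1C(F)(F)F`: C7-C3 and O2-C6. The step drawn here, read from left to right, is a 1,3-dipolar cycloaddition of a nitrile oxide to an alkyne. The nitrile oxide `CC(=O)[C:7]#[N+:1][O-:2]` carries an acetyl group on its carbon end, C7. This carbon is triply bonded to N1, which bears the formal positive charge, and N1 is singly bonded to O2, which bears the formal negative charge. The alkyne `[CH:6]#[C:3]C(F)(F)F` is terminal: its triple bond is C3-C6, with a trifluoromethyl group on C3 and a hydrogen on C6. The new bond C7-C3 joins the two carbons that bear the substituents, and the new bond O2-C6 joins the oxygen to the carbon that bears the hydrogen. The product `CC(=O)[c:7]1[n:1][o:2][cH:6][c:3]1C(F)(F)F` has a new five-membered ring and carries no formal charges. The acetyl group stands on C7, the trifluoromethyl group on the neighbouring C3, and the hydrogen on C6, now bonded to O2. In a Kekulé drawing of this ring, C7-N1 and C3-C6 are double bonds. Both barriers are electronic energies in the gas phase, counted from the separated molecules, on geometries from B3LYP-D3(BJ)/def2-SVP. From M06-2X/def2-TZVP to ωB97M-V/def2-TZVP this step's barrier goes from 16.0 kcal/mol to 12.9 kcal/mol: by -3.1 kcal/mol. The class's own record, 138 steps computed alike: a median move of -3.0 kcal/mol, eight of ten from -3.8 kcal/mol to -1.6 kcal/mol: this step lies inside that span. For a next step of this class computed alike, add the class's median to its barrier at M06-2X/def2-TZVP and allow 1.4 kcal/mol either way for the barrier at ωB97M-V/def2-TZVP: the sum lay that near in eight of ten or more of the steps counted. With nothing added this step's barriers at M06-2X/def2-TZVP and at ωB97M-V/def2-TZVP lie 3.1 kcal/mol apart; once the median is added the distance is 0.1 kcal/mol (the sum: 13.0 kcal/mol): within the allowance. The 138 steps counted include this step.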